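Question: for the step `Cl[C:7]([CH:5]=[C:8]=[O:1])=[O:2].COC(OC)[CH:10]=[O:6]>>COC(OC)[C@H:10]1[O:2][C:7](Cl)=[CH:5][C:8](=[O:1])[O:6]1`, how high is the barrier, how long are the two forming bonds at the transition state, and what does that transition state look like?

The forecaster could see the drawn structures, the bonds that change, the level and the medium; it could see no number of the calculation. As drawn, from left to right, this step is a [4+2] cycloaddition of an alpha-oxoketene with a carbonyl compound to a 1,3-dioxin-4-one. Partner A is `[O:1]=[C:8]=[CH:5][C:7](=[O:2])Cl`, which bears O1, O2, C5, C7 and C8, and partner B is `COC([CH:10]=[O:6])OC`, which bears O6 and C10.

The drawings alone settle the connectivity. In partner A, C7 bears the chlorine and O2, C5 bears one hydrogen and links C7 to C8, and C8 bears O1. In partner B, C10 bears O6, one hydrogen and the carbon with the two methoxy groups. Going from left to right, O2-C10 forms and C8-O6 forms. C7-C5 gains double-bond character, while O2-C7, C5-C8 and C10-O6 each drop to a single bond. The drawn product has a six-membered ring with two ring oxygens. The chlorine stays on its carbon, and the methoxy groups stay outside the ring.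

The forecaster reasoned that partner A would serve as a four-atom unit running from O2 through C7 and C5 to C8, with the carbonyl group of partner B as the two-atom unit. The forecaster reasoned that the central ketene carbon C8 would be strongly electrophilic and would offer an empty in-plane orbital. The lone pair of O6 should reach that orbital with no twisting, and this attack should be the leading interaction. The forecaster expected C8-O6 to be well formed at the transition state. The forecaster thought that the chlorine would make O2 a weak nucleophile, and it thought that the carbon with the two methoxy groups would be mildly withdrawing at C10. The forecaster expected O2-C10 to stay long at the transition state.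

For the barrier, the forecaster reasoned that in-plane overlap would spare the partners heavy distortion. It reasoned that the electrophilic ketene would help as well, which should keep the barrier down. Against that, the forecaster argued that the weak nucleophile at O2 and a less willing aldehyde would rule out a nearly barrierless process. The forecaster concluded that a central transition state would result from one bond largely formed and the other hardly begun. A partly bent ketene and a ring still open should point the same way.

Turning to the calculation, the level is ωB97M-V/def2-TZVP//B3LYP-D3(BJ)/def2-SVP in the gas phase and the energies are given in electronic energy, unless something else is named; a barrier is counted from the separated molecules. In the calculation, on the geometries optimised at B3LYP-D3(BJ)/def2-SVP, the saddle point's and those of the minima on both sides, the barrier in electronic energy above the separated molecules in the gas phase comes to 2.6 kcal/mol at M06-2X/6-31G(d), 2.0 kcal/mol at PBE0-D3(BJ)/def2-TZVP, 6.7 kcal/mol at ωB97X-D/def2-TZVP and 4.6 kcal/mol at ωB97M-V/def2-TZVP. The blind forecast of 11.0 kcal/mol for the barrier in electronic energy above the separated molecules at ωB97M-V/def2-TZVP//B3LYP-D3(BJ)/def2-SVP in the gas phase was 6.4 kcal/mol too high. For the whole step the computed result is a reaction energy of -23.6 kcal/mol in electronic energy between the separate, relaxed molecules of the two sides at ωB97M-V/def2-TZVP//B3LYP-D3(BJ)/def2-SVP in the gas phase.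

The optimised saddle point has O2-C10 at 2.15 Å at the transition state. The forecast of 2.45 Å for O2-C10 was 0.30 Å too long. Across the other gap the structure shows C8-O6 at 1.86 Å. The forecast of 1.80 Å for C8-O6 was 0.06 Å too short, which counts as a hit. The ring closes with O2-C10 at 1.43 Å at the product end of the path and C8-O6 at 1.39 Å.

Each partner pays for the shape it takes at the saddle point, and the electronic distortion energy of partner B at B3LYP-D3(BJ)/def2-SVP in the gas phase, 3.3 kcal/mol, is smaller than that of partner A, 18.6 kcal/mol. Set against these costs stands an electronic interaction energy of -21.8 kcal/mol between the two distorted partners at the transition state at B3LYP-D3(BJ)/def2-SVP in the gas phase.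

For the bonding itself, bond orders are Wiberg bond orders in the IAO basis and charges are IAO charges, at B3LYP-D3(BJ)/def2-SVP. The forming bonds carry O2-C10 with a bond order of 0.18 at the transition state and C8-O6 with a bond order of 0.37. Within partner A the saddle point shows C7-C5 with a bond order of 1.26, C5-C8 with a bond order of 1.38 and O2-C7 with a bond order of 1.64. The structure further has O1-C8 with a bond order of 2.00 and C10-O6 with a bond order of 1.65. Measured along the path, O2-C10 has made 20% of its change in bond order, and C8-O6 has made 38% of its change in bond order. The two forming bonds have made 29% of their change in bond order on average, with a synchronicity of 0.70 at the transition state. On the look of the saddle point, the blind forecast that the transition state would be central does not hold: the transition state is early.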